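A: Start at the reactant end of the path, with the reaction as drawn: `O/[N:9]=[CH:8]/[N:5]1C[CH2:3]1>>O[N:9]1[CH:8]=[N:5]C[CH2:3]1`. On the left, N5 stands in a three-membered ring with C3 and one unlabelled methylene carbon. N5 also carries C8, and C8 is joined by a double bond to N9, which bears the hydroxyl group.

B: And on the right?

A: A five-membered ring, made of N9, C8, N5, the unlabelled carbon and C3. The hydroxyl group stays on N9.

B: So which bonds have to change?

A: C3-N9 forms and C3-N5 breaks. C8-N5 rises to a double bond and N9-C8 drops to a single bond. At the transition state the reacting atoms C3, N5, C8 and N9 form a ring of four atoms. One note on the numbers: unless something else is named, an energy here is an electronic energy at B3LYP-D3(BJ)/def2-SVP in the gas phase, and a barrier is counted from the minimum at the reactant end of the path. The bond orders are of Wiberg's kind, in the IAO basis.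

B: Take C3, between N5 and N9. What are its two distances, and what is the energy, at a point on the climb?

A: At 24% of the stretch of the path in which the bonds change the electronic energy at B3LYP-D3(BJ)/def2-SVP in the gas phase is 41.2 kcal/mol above the minimum at the reactant end of the path, with C3-N9 at 2.49 Å (bond order 0.13), C3-N5 at 2.00 Å (0.68).

B: How high does the path go?

A: The saddle point stands at a barrier of 45.6 kcal/mol in electronic energy above the minimum at the reactant end of the path at B3LYP-D3(BJ)/def2-SVP in the gas phase. The same climb comes out as a barrier of 51.2 kcal/mol in electronic energy above the minimum at the reactant end of the path at ωB97M-V/def2-TZVP//B3LYP-D3(BJ)/def2-SVP in the gas phase.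

B: Where on the path does the transition state lie?

A: The transition state comes at 36% of the stretch of the path in which the bonds change.

B: How far have the forming and breaking bonds gone there, counted in bond order?

A: The two forming and breaking bonds have made 39% of their change in bond order at the transition state, on average: by that measure (under 40% early, over 60% late) it is early; where it lies on the way, in per cent of the stretch, is another measure.

B: Which of C3-N5 and C3-N9 has come further at the transition state?

A: C3-N5 is further along than C3-N9 at the transition state.

B: And do those two bonds change together, or one after the other?

A: Along the path C3-N5 changes before C3-N9. C3-N5 is half changed at 36% of the stretch of the path in which the bonds change, and C3-N9 is half changed at 54% of that stretch. The path has a single stage.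

B: What do we find at C3 toward the close of that stretch?

A: At 98% of the stretch of the path in which the bonds change the electronic energy at B3LYP-D3(BJ)/def2-SVP in the gas phase is 1.4 kcal/mol below the minimum at the reactant end of the path, with C3-N9 at 1.67 Å (bond order 0.88), C3-N5 at 2.39 Å (0.04). At 98% of that stretch the path is not yet at its end: the energy there lies 20.1 kcal/mol above the minimum at the product end of the path. Over the whole step the calculation gives a reaction energy of -21.5 kcal/mol in electronic energy between the minima at the two ends of the path at B3LYP-D3(BJ)/def2-SVP in the gas phase.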